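`COC(=O)[N-:8][N+:1](C)=[CH2:5].c1ccc([C:6]#[CH:3])nc1>>COC(=O)[N:8]1[N:1](C)[CH2:5][CH:3]=[C:6]1c1ccccn1`

`COC(=O)[N-:8][N+:1](C)=[CH2:5].Fc1ccc([C:6]#[CH:3])cc1>>COC(=O)[N:8]1[N:1](C)[CH2:5][CH:3]=[C:6]1c1ccc(F)cc1`

One class holds both reactions shown: taken from left to right as drawn, either one is a 1,3-dipolar cycloaddition of an azomethine imine to an alkyne.

One change separates the two reactions: the group on C6 is 2-pyridyl in the 2-pyridyl member and 4-fluorophenyl in the 4-fluorophenyl member. Left-hand side, each member: two molecules. One is the azomethine imine, the same in both. N8 carries the negative charge and the methoxycarbonyl group, N1 carries the positive charge and a methyl group, and C5 is a methylene end double-bonded to N1. The other is a terminal alkyne, with a hydrogen on C3 and the varied group on C6. Right-hand side, each member: one molecule with a five-membered ring and no formal charges.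

For both members, the bonds go like this. C5-C3 forms and N8-C6 forms, and these two new bonds close the ring. C5-N1 drops to a single bond. C3-C6 is a triple bond on the left-hand side and a double bond on the right-hand side. No pair of atoms bonded on the left-hand side comes apart.

The varied group sits directly on an atom whose bonds change. On the left-hand side that atom, C6, is an alkyne carbon; on the right-hand side it is a ring carbon bonded to N8 and double-bonded to C3. In the 2-pyridyl group, the ring nitrogen is next to the carbon attached to C6. In the 4-fluorophenyl group, the fluorine stands on the ring carbon opposite that attachment.

The same structures, those optimised in the gas phase, are used in both media; one definition serves both members: right-hand side less left-hand side, taken between the separate, relaxed molecules of the two sides; lower means more negative or less positive, and a lower member is named only where the two differ by more than 1.0 kcal/mol; the four reaction energies are electronic energies, computed at B3LYP-D3(BJ)/def2-SVP.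

In the gas phase the reaction energy of the 2-pyridyl member is -69.1 kcal/mol and that of the 4-fluorophenyl member -66.1 kcal/mol; the two differ by 3.0 kcal/mol, with the 2-pyridyl member the lower.

The reaction energies in a conductor-like polarizable continuum model of toluene are -65.5 kcal/mol (the 2-pyridyl member) and -63.2 kcal/mol (the 4-fluorophenyl member); the two differ by 2.3 kcal/mol, with the 2-pyridyl member the lower.

The difference, the 4-fluorophenyl member's reaction energy less the 2-pyridyl member's, is what a formal exchange would cost or give: the 4-fluorophenyl member's reaction forwards together with the 2-pyridyl member's backwards.

Putting the conductor-like model of toluene in place of the gas phase shifts the 2-pyridyl member's reaction energy by +3.6 kcal/mol and the 4-fluorophenyl member's by +2.9 kcal/mol; that takes the difference from +3.0 kcal/mol to +2.3 kcal/mol: a change of 0.7 kcal/mol.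

For this class the count runs over 79 pairs, which draw on 92 reactions: this change of medium shifts a reaction energy by 2.9 kcal/mol and the difference within a pair by 0.4 kcal/mol, median sizes; in eight pairs out of ten the difference changes by at most 1.0 kcal/mol; of 55 pairs with a lower member in the gas phase, that member is still the lower in the conductor-like model of toluene in 54, the other one in none, and the call is too close in 1; this pair was itself counted.

In the case of one more pair from this class, estimate the difference in the conductor-like model of toluene by the one in the gas phase; eight times out of ten the two lie within 1.0 kcal/mol; the lower member stays the lower in 54 of 55 pairs that can be ranked; for a single reaction energy the median shift is 2.9 kcal/mol, two times the difference's 0.4 kcal/mol or more; the accuracy of the continuum model is not what these counts test.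

The rule, applied to this pair, misses by 0.7 kcal/mol, within the 1.0 kcal/mol allowed; in the gas phase as in the conductor-like model of toluene, the lower reaction energy belongs to the 2-pyridyl member.

How often such an estimate holds was counted on some computed cases of the class; for further cases it may hold less often.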